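`CC[N:1]=[N+:4]=[N-:3].Clc1ccc([C:7]#[CH:8])cc1>>CC[n:1]1[n:4][n:3][cH:8][c:7]1-c1ccc(Cl)cc1`

`C=C[N:1]=[N+:4]=[N-:3].Clc1ccc([C:7]#[CH:8])cc1>>C=C[n:1]1[n:4][n:3][cH:8][c:7]1-c1ccc(Cl)cc1`

Read from left to right, both reactions drawn here are of one class: each is a 1,3-dipolar cycloaddition of an azide to an alkyne.

The single change between the two structures is the group on N1: the ethyl member carries an ethyl group at that atom, the vinyl member a vinyl group. This group is bonded directly to N1, and N1 is itself a reacting atom that gains a new bond. The azide in each member is a chain of three nitrogens, N1, N4 and N3, drawn with a formal positive charge on N4 and a formal negative charge on the terminal N3. The alkyne partner is identical in both members: a terminal alkyne whose C7 carries a benzene ring with chlorine in the para position and whose C8 carries a hydrogen. In both reactions two bonds form, N1-C7 and N3-C8, and no bond breaks. The triple bond C7-C8 and the double bond N4-N3 each become bonds of the new ring. That ring has five atoms, N1, N4, N3, C8 and C7, and is a triazole. In each product, the ethyl or vinyl group stands on N1, the chlorophenyl ring stands on the neighbouring C7, and C8 keeps its hydrogen.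

Both members' barriers are counted from the separated molecules; the energies at both levels rest on the geometries optimised at B3LYP-D3(BJ)/def2-SVP; no lower barrier is named where the two lie within 1.0 kcal/mol; every barrier below is an electronic energy in the gas phase. At B3LYP-D3(BJ)/def2-SVP the calculation gives 12.7 kcal/mol for the ethyl member and 13.5 kcal/mol for the vinyl member: the two lie 0.8 kcal/mol apart, too close to call. At ωB97M-V/def2-TZVP, the ethyl member has a barrier of 18.3 kcal/mol and the vinyl member one of 20.0 kcal/mol; the ethyl member's is the lower by 1.7 kcal/mol. The ethyl member's barrier moves by +5.6 kcal/mol from B3LYP-D3(BJ)/def2-SVP to ωB97M-V/def2-TZVP, the vinyl member's by +6.5 kcal/mol; the gap, the vinyl member's barrier less the ethyl member's, goes from +0.8 kcal/mol to +1.7 kcal/mol: a move of 0.9 kcal/mol. Taking the counted pairs of the class together, 420 pairs of 327 reactions, the same change of level moves a barrier by 6.0 kcal/mol in the median and a pair's gap by 0.4 kcal/mol, sizes without sign; eight of ten gaps move by 0.7 kcal/mol or less; of the 226 pairs whose gap is called at B3LYP-D3(BJ)/def2-SVP, the order at ωB97M-V/def2-TZVP is the same in 192, the reverse in 1 and too close to call in 33; this pair is among those counted. If a further pair of this class is in question, the gap at B3LYP-D3(BJ)/def2-SVP carries over to ωB97M-V/def2-TZVP as it is, within 0.7 kcal/mol in eight cases of ten; a barrier by itself moves by 6.0 kcal/mol in the median, at least twice as far as a gap (0.4 kcal/mol); these numbers are on the change of level alone, not on how true either level is. Here the gap moves by 0.9 kcal/mol, which is beyond the allowance of 0.7 kcal/mol; too close to call at B3LYP-D3(BJ)/def2-SVP, the pair's order is called at ωB97M-V/def2-TZVP: the ethyl member has the lower barrier.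

How often such an estimate holds was counted on some computed cases of the class; for further cases it may hold less often.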